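How high is the barrier of the step `C1=C(C(C=C(NC(c2ccccc2)=O)C1=O)=O)N[C@H](C(C)C)[C@@]([NH+:7]1CCCC1)(OCC(F)(F)F)[O-:4].[nH:9]1[c:3](=[O:1])cccc1>>c1ccc(C(NC2=CC(=O)C(N[C@H](C(C)C)[C@](OCC(F)(F)F)([N:7]3CCCC3)[OH:4])=CC2=O)=O)cc1.c1c[n:9][c:3]([OH:1])cc1`, and what do the bonds to H9 and H7 look like at its transition state?

The forecaster reasoned that the charge-separated adduct would be very poorly stabilised. In the drawn reactant, the negatively charged O4 and the positively charged N7 sit on one carbon, which also bears the trifluoroethoxy group. The partner carries H9 on N9 and has O1 on C3. Two bonds form, O4-H9 and H7-O1, and two break, N7-H7 and N9-H9, while O1-C3 drops to a single bond. In the product O4 bears the former H9, N7 is a neutral ring nitrogen and O1 bears the former H7.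

The forecaster judged that the alkoxide should be a strong base. It expected the neighbouring groups to temper that base somewhat. The forecaster thought the ammonium proton should be quite acidic. Neutralising the adjacent charges should release a lot of energy, even after paying for the less favoured tautomer of the pyridone. The forecaster concluded that the step should be strongly downhill. The forecaster inferred its guess for the barrier from that conclusion.

The forecaster pictured the highest point as tied mainly to the transfer of the ammonium proton. It expected an early transition state with respect to H7 because the step should release energy. N7-H7 should be stretched only moderately beyond its normal length, and H7-O1 should remain clearly the longer of the two.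

What happens here is a proton relay through 2-pyridone which converts a zwitterionic tetrahedral adduct into the neutral form.

OrbMol v2 (a neural network potential) yielded both energies and geometries.

Throughout, the measure is gas-phase electronic energy, from the minimum at the start of the path, unless noted; at the start of the path the molecules form a single complex.

For the height of this step, the calculation finds a 5.9 kcal/mol barrier. The blind forecast of 3.0 kcal/mol for the barrier lies 2.9 kcal/mol under the calculated value. The barrier comes from one starting conformer.

Now the bonds themselves. Wiberg bond orders are those of GFN2-xTB.

The two bonds that break stand with N7-H7 measuring 1.04 Å at the path's reactant end and N9-H9 at 1.05 Å at the reactant end of the path. The two bonds that form appear with an O4-H9 separation of 0.99 Å at the product end and H7-O1 at 1.00 Å at the path's end.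

Around H9, the optimised structure has O4-H9 measuring 1.13 Å in the transition state and N9-H9 at 1.39 Å in the transition structure. The bond orders around that proton are an O4-H9 bond order of 0.53 and an N9-H9 bond order of 0.33. Around H7, the matching pair is an N7-H7 bond order of 0.66 and an H7-O1 bond order of 0.22. Within the pyridone, the carbon and oxygen show an O1-C3 bond order of 1.36.

Set side by side, the two bonds that form compare like this: O4-H9 at the saddle point, 1.13 Å, is shorter than H7-O1, 1.45 Å. The two bonds that break compare like this: N7-H7 in the transition structure, 1.12 Å, is shorter than N9-H9, 1.39 Å.

The bond between the ring nitrogen and H7 comes next, with N7-H7 of length 1.12 Å at the saddle. The guess of 1.18 Å for N7-H7 is 0.06 Å longer than the calculated value.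

On the receiving side of that proton stands H7-O1 at 1.45 Å at the saddle point. The guess of 1.38 Å for H7-O1 is 0.07 Å shorter than the calculated value. The potential stands in for ωB97M-V in def2-TZVPD. The energy of the saddle point was lowered by three tenths of a kcal/mol, to agree with DFT on steps of this kind.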